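What sits on the reacting atoms? In `CC(=O)/[CH:5]=[N+:2](/C)[O-:4]`, C5 carries an acetyl group and a hydrogen, and N2 carries a methyl group beside O4. In `COCC[C:6]#[CH:3]`, C3 carries a hydrogen and C6 a methoxyethyl chain. The step as drawn is `CC(=O)/[CH:5]=[N+:2](/C)[O-:4].COCC[C:6]#[CH:3]>>COCC[C:6]1=[CH:3][C@H:5](C(C)=O)[N:2](C)[O:4]1`. The step drawn here, read from left to right, is a 1,3-dipolar cycloaddition of a nitrone to an alkyne.

What must change can be read from the drawing. Two bonds form, C5-C3 and O4-C6, and a ring of five atoms closes. C5-N2 drops to a single bond, and the triple bond C3-C6 is a double bond in the product. The transition state taken here is s-trans: the oxygen of the acetyl carbonyl lies on the side of its bond to C5 away from the double bond C5-N2.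

What could one say from the structures alone? The acetyl group on C5 should make the nitrone a better electrophile. The forecaster judged that this help would be real but not dramatic, since an alkyl alkyne should be only a modest donor. It reasoned that the alkyne should make stricter geometric demands than an activated alkene. Two sigma bonds and a ring double bond should replace a triple bond and the nitrone pi system, so the forecaster expected an exothermic step. The forecaster reasoned that the weak nitrogen-oxygen bond of the product should temper that release.

Which barrier is meant? Here the level is ωB97M-V/def2-TZVP//B3LYP-D3(BJ)/def2-SVP in the gas phase, energies are told in electronic energy and a barrier is measured from the separated molecules, save where something else is named. For this saddle point the calculation gives a barrier of 11.2 kcal/mol above the separated molecules, in electronic energy at ωB97M-V/def2-TZVP//B3LYP-D3(BJ)/def2-SVP in the gas phase. On the height of the saddle point, the blind forecast of 16.0 kcal/mol for the barrier in electronic energy above the separated molecules at ωB97M-V/def2-TZVP//B3LYP-D3(BJ)/def2-SVP in the gas phase turned out 4.8 kcal/mol too high.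

Is that the whole answer? Zero-point energy is the next thing to ask about, and the answer is a barrier of 12.5 kcal/mol above the separated molecules, in electronic energy with zero-point energy at ωB97M-V/def2-TZVP//B3LYP-D3(BJ)/def2-SVP in the gas phase. The enthalpy of activation is the difference in enthalpy between the saddle point and the separated molecules, with zero-point energy, thermal energy and the pressure-volume term included. That quantity comes to a barrier of 11.8 kcal/mol above the separated molecules, in enthalpy at ωB97M-V/def2-TZVP//B3LYP-D3(BJ)/def2-SVP in the gas phase.

A free energy needs two further choices, a treatment of the vibrations and a standard state. The harmonic treatment yields a barrier of 26.3 kcal/mol above the separated molecules, in free energy (harmonic, 1 atm) at ωB97M-V/def2-TZVP//B3LYP-D3(BJ)/def2-SVP in the gas phase. The treatment of the low modes comes next, with a barrier of 26.7 kcal/mol above the separated molecules, in free energy (low modes after Grimme, 1 atm) at ωB97M-V/def2-TZVP//B3LYP-D3(BJ)/def2-SVP in the gas phase. The standard state is the remaining question, and the harmonic answer is a barrier of 24.4 kcal/mol above the separated molecules, in free energy (harmonic, 1 M) at ωB97M-V/def2-TZVP//B3LYP-D3(BJ)/def2-SVP in the gas phase. Both choices at once yield a barrier of 24.8 kcal/mol above the separated molecules, in free energy (low modes after Grimme, 1 M) at ωB97M-V/def2-TZVP//B3LYP-D3(BJ)/def2-SVP in the gas phase.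

Where does the step lead? The path gives a reaction energy of -43.7 kcal/mol between the minima at the two ends of the path, in electronic energy at ωB97M-V/def2-TZVP//B3LYP-D3(BJ)/def2-SVP in the gas phase. The same minima give a reaction energy of -38.1 kcal/mol between the minima at the two ends of the path, in electronic energy at B3LYP-D3(BJ)/def2-SVP in the gas phase. The separated species give a reaction energy of -52.4 kcal/mol between the separate, relaxed molecules of the two sides, in electronic energy at ωB97M-V/def2-TZVP//B3LYP-D3(BJ)/def2-SVP in the gas phase. The blind forecast of -32.0 kcal/mol for the reaction energy in electronic energy between the separate, relaxed molecules of the two sides at ωB97M-V/def2-TZVP//B3LYP-D3(BJ)/def2-SVP in the gas phase turned out 20.4 kcal/mol too high.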